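In `C[O:3][CH2:1][NH:5][CH:6](C)C` the methylene carbon C1 sits between the methoxy oxygen O3 and the nitrogen N5. N5 carries one hydrogen and is bonded to C6, the central carbon of an isopropyl group, which holds two methyl groups and the hydrogen H6. O3 bears a methyl group of its own. The products are `C[C-:6](C)[NH+:5]=[CH2:1]` and `C[OH:3]`. Reading from one side to the other, methanol leaves with a hydrogen that came from carbon: C1-O3 breaks, C6-H6 breaks, and O3-H6 forms. The nitrogen keeps its hydrogen throughout. What stays behind is drawn with a double bond from C1 to N5, a positive formal charge on N5 and a negative formal charge on C6, so the fragment is neutral overall but carries separated formal charges on neighbouring atoms. For H6 to reach O3 while both are still tied to the chain, the atoms O3, C1, N5, C6 and H6 must come round to meet, and at the saddle point the reacting atoms form a ring of five.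

The saddle point and the minima on both sides of it were optimised at B3LYP-D3(BJ)/def2-SVP, and each other level is a single point on those structures. Two questions are open. How high is the barrier for this transfer of a hydrogen from carbon to oxygen? How much does that number move when the level changes? First the convention: unless something else is named, an energy here is an electronic energy at B3LYP-D3(BJ)/def2-SVP in the gas phase, and a barrier is counted from the minimum at the reactant end of the path.

For the climb to the saddle point, keeping the structures of the saddle point and of the minima on both sides as B3LYP-D3(BJ)/def2-SVP gave them, the barrier in electronic energy above the minimum at the reactant end of the path in the gas phase is 61.3 kcal/mol at B3LYP-D3(BJ)/def2-SVP, 61.8 kcal/mol at B3LYP/def2-SVP, 69.0 kcal/mol at M06-2X/def2-TZVP and 67.7 kcal/mol at ωB97M-V/def2-TZVP.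

The energy of the step is taken in the same order of levels. At the geometry's own level the step has a reaction energy in electronic energy between the minima at the two ends of the path at B3LYP-D3(BJ)/def2-SVP in the gas phase that comes to 34.9 kcal/mol. The next level yields a reaction energy in electronic energy between the minima at the two ends of the path at B3LYP/def2-SVP//B3LYP-D3(BJ)/def2-SVP in the gas phase that comes to 33.3 kcal/mol. Then comes a reaction energy in electronic energy between the minima at the two ends of the path at M06-2X/def2-TZVP//B3LYP-D3(BJ)/def2-SVP in the gas phase that comes to 41.0 kcal/mol. The fourth level returns a reaction energy in electronic energy between the minima at the two ends of the path at ωB97M-V/def2-TZVP//B3LYP-D3(BJ)/def2-SVP in the gas phase that comes to 41.8 kcal/mol.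

The shifts of the barrier against the geometry's own level remain. Set against B3LYP-D3(BJ)/def2-SVP, B3LYP/def2-SVP//B3LYP-D3(BJ)/def2-SVP moves the barrier, counted from the minimum at the reactant end of the path, by 0.5 kcal/mol, which counts as about the same, both in electronic energy in the gas phase. Set against B3LYP-D3(BJ)/def2-SVP, M06-2X/def2-TZVP//B3LYP-D3(BJ)/def2-SVP raises the barrier, counted from the minimum at the reactant end of the path, by 7.7 kcal/mol, both in electronic energy in the gas phase. Set against B3LYP-D3(BJ)/def2-SVP, ωB97M-V/def2-TZVP//B3LYP-D3(BJ)/def2-SVP raises the barrier, counted from the minimum at the reactant end of the path, by 6.3 kcal/mol, both in electronic energy in the gas phase.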